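`C=C/[CH:1]=[N+:4](/C)[O-:2].CN(C)C(=O)C[C:9]#[CH:3]`

Let us begin with what sits on the reacting atoms. In the left partner, C1 carries a vinyl group and a hydrogen, N4 carries a methyl group and a formal positive charge, and O2 is the formally negative end bonded to N4. In the right partner, the terminal carbon C3 carries a hydrogen, and C9 carries a methylene that leads on to the dimethylamide group. Here is the step on our board: `C=C/[CH:1]=[N+:4](/C)[O-:2].CN(C)C(=O)C[C:9]#[CH:3]>>C=C[C@H:1]1[N:4](C)[O:2][CH:3]=[C:9]1CC(=O)N(C)C`. The step drawn here, read from left to right, is a 1,3-dipolar cycloaddition of a nitrone to an alkyne. Reading the drawing, C1-C9 forms and O2-C3 forms, so a ring of five atoms closes, and C1-N4 drops to a single bond while C3-C9 drops from a triple to a double bond.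

The forecaster reasoned that C1 would sacrifice conjugation with the vinyl group on becoming tetrahedral. The forecaster judged the alkyne to be only weakly activated, since the methylene on C9 would keep the amide out of conjugation with the triple bond. The forecaster expected the lost conjugation and the bending of the linear alkyne to push the barrier toward the upper end for unactivated partners. The forecaster reasoned that two pi bonds traded for two sigma bonds should give a strongly negative reaction energy. It expected the lost conjugation of the nitrone with the vinyl group to offset part of that.

Now we need numbers. For these, unless something else is named, an energy here is an electronic energy at ωB97M-V/def2-TZVP on geometries from B3LYP-D3(BJ)/def2-SVP in the gas phase and a barrier is counted from the separated molecules. On that footing, the calculation gives the step an 11.7 kcal/mol barrier in electronic energy above the separated molecules at ωB97M-V/def2-TZVP//B3LYP-D3(BJ)/def2-SVP in the gas phase. As to that barrier, the blind forecast of 19.0 kcal/mol for the barrier in electronic energy above the separated molecules at ωB97M-V/def2-TZVP//B3LYP-D3(BJ)/def2-SVP in the gas phase came out 7.3 kcal/mol too high.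

Let us walk through the kinds of energy at this one saddle point. Next on the board stands a 13.2 kcal/mol barrier in electronic energy with zero-point energy above the separated molecules at ωB97M-V/def2-TZVP//B3LYP-D3(BJ)/def2-SVP in the gas phase. Enthalpy brings a 12.5 kcal/mol barrier in enthalpy above the separated molecules at ωB97M-V/def2-TZVP//B3LYP-D3(BJ)/def2-SVP in the gas phase. Free energy takes us to a 26.4 kcal/mol barrier in free energy (harmonic, 1 atm) above the separated molecules at ωB97M-V/def2-TZVP//B3LYP-D3(BJ)/def2-SVP in the gas phase. Changing the treatment of the low modes, we reach a 27.2 kcal/mol barrier in free energy (low modes after Grimme, 1 atm) above the separated molecules at ωB97M-V/def2-TZVP//B3LYP-D3(BJ)/def2-SVP in the gas phase. The standard state of a free energy for dissolved molecules is the reference concentration of each species, taken on the molar scale and set apart from the reference pressure of a gas. On that scale we write a 24.5 kcal/mol barrier in free energy (harmonic, 1 M) above the separated molecules at ωB97M-V/def2-TZVP//B3LYP-D3(BJ)/def2-SVP in the gas phase. The low-mode treatment then brings a 25.3 kcal/mol barrier in free energy (low modes after Grimme, 1 M) above the separated molecules at ωB97M-V/def2-TZVP//B3LYP-D3(BJ)/def2-SVP in the gas phase.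

Now we keep the geometries and change the method. Across the methods, with the saddle point and the minima on both sides kept as optimised at B3LYP-D3(BJ)/def2-SVP, the barrier in electronic energy above the separated molecules in the gas phase comes to 7.1 kcal/mol at B3LYP-D3(BJ)/def2-SVP, 11.7 kcal/mol at M06-2X/6-311+G(d,p), 9.2 kcal/mol at ωB97X-D/def2-SVP and 11.7 kcal/mol at ωB97M-V/def2-TZVP. Set against B3LYP-D3(BJ)/def2-SVP, M06-2X/6-311+G(d,p)//B3LYP-D3(BJ)/def2-SVP raises the barrier, counted from the separated molecules, by 4.6 kcal/mol; both barriers are in electronic energy in the gas phase. Set against B3LYP-D3(BJ)/def2-SVP, ωB97X-D/def2-SVP//B3LYP-D3(BJ)/def2-SVP raises the barrier, counted from the separated molecules, by 2.1 kcal/mol; both barriers are in electronic energy in the gas phase.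

Where does the step lead? We write down a reaction energy of -37.1 kcal/mol in electronic energy between the minima at the two ends of the path at ωB97M-V/def2-TZVP//B3LYP-D3(BJ)/def2-SVP in the gas phase. We also have a reaction energy of -32.7 kcal/mol in electronic energy between the minima at the two ends of the path at B3LYP-D3(BJ)/def2-SVP in the gas phase. We close the board with a reaction energy of -45.7 kcal/mol in electronic energy between the separate, relaxed molecules of the two sides at ωB97M-V/def2-TZVP//B3LYP-D3(BJ)/def2-SVP in the gas phase. The blind forecast of -38.0 kcal/mol for the reaction energy in electronic energy between the separate, relaxed molecules of the two sides at ωB97M-V/def2-TZVP//B3LYP-D3(BJ)/def2-SVP in the gas phase came out 7.7 kcal/mol too high.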